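`[CH2:4]=[CH:9][CH:8]=[CH2:6].NC(=O)[CH:3]=[CH2:5]`

The bonds of this step change within a ring of six reacting atoms at the saddle point: C4, C9, C8 and C6 from the diene `C=CC=C`, C3 and C5 from the alkene end of `C=CC(N)=O`. The labelled equation is `[CH2:4]=[CH:9][CH:8]=[CH2:6].NC(=O)[CH:3]=[CH2:5]>>NC(=O)[C@H:3]1[CH2:6][CH:8]=[CH:9][CH2:4][CH2:5]1`. Two bonds form, C4-C5 and C6-C3, each joining a methylene end of the diene to one carbon of the alkene. Within the diene, C4-C9 drops to a single bond, and C8-C6 drops to a single bond as well. Between them, C9-C8 rises to a double bond. In the amide partner, C5-C3 drops to a single bond, and C3, which carries the amide group, becomes the stereocentre of `NC(=O)[C@H]1CC=CCC1`. The diene is s-cis at the saddle point, and the approach is endo.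

The saddle point and the minima on both sides were optimised at B3LYP-D3(BJ)/def2-SVP; every other level treated below is a single point on those geometries. What is open, then, is a matter of numbers. How high is the barrier at the level of the geometries? What do the other two levels make of the same structures, for the barrier and for the reaction energy? How many kilocalories per mole separate one answer from another?

A convention is needed before any energy: barriers are counted from the separated molecules; unless something else is named they are given in electronic energy, in the gas phase, at B3LYP-D3(BJ)/def2-SVP. At the level of the geometries, the calculation finds a barrier in electronic energy above the separated molecules at B3LYP-D3(BJ)/def2-SVP in the gas phase that comes to 11.4 kcal/mol. The product side stands at a -46.5 kcal/mol reaction energy in electronic energy between the separate, relaxed molecules of the two sides at B3LYP-D3(BJ)/def2-SVP in the gas phase.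

The next level in turn yields a barrier in electronic energy above the separated molecules at M06-2X/6-31G(d)//B3LYP-D3(BJ)/def2-SVP in the gas phase that comes to 13.4 kcal/mol. As for the shift, set against B3LYP-D3(BJ)/def2-SVP, M06-2X/6-31G(d)//B3LYP-D3(BJ)/def2-SVP raises the barrier, counted from the separated molecules, by 2.0 kcal/mol, both in electronic energy in the gas phase. Its result for the whole step is a -52.4 kcal/mol reaction energy in electronic energy between the separate, relaxed molecules of the two sides at M06-2X/6-31G(d)//B3LYP-D3(BJ)/def2-SVP in the gas phase.

The remaining level returns a barrier in electronic energy above the separated molecules at ωB97X-D/def2-TZVP//B3LYP-D3(BJ)/def2-SVP in the gas phase that comes to 18.8 kcal/mol. For the step from reactants to product it has a -46.8 kcal/mol reaction energy in electronic energy between the separate, relaxed molecules of the two sides at ωB97X-D/def2-TZVP//B3LYP-D3(BJ)/def2-SVP in the gas phase. For the barrier, set against B3LYP-D3(BJ)/def2-SVP, ωB97X-D/def2-TZVP//B3LYP-D3(BJ)/def2-SVP raises the barrier, counted from the separated molecules, by 7.4 kcal/mol, both in electronic energy in the gas phase.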